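Start with what is drawn. The diene `Cl[C:9]1=[CH:8]C[CH:6]=[CH:4]1` is a five-membered ring with a chlorine on C9, next to the reacting end C8; the other reacting end, C6, sits beside the unsubstituted C4. One saturated ring carbon links C8 and C6. The partner `O=C[CH:2]=[CH2:7]` carries an aldehyde group on C2, while C7 is a plain methylene end. In the product `O=C[C@H:2]1[C@H:6]2C[C@H:8]([C:9](Cl)=[CH:4]2)[CH2:7]1` the bonds C8-C7 and C6-C2 are new bonds. C8-C9 and C4-C6 each drop to a single bond, C7-C2 drops to a single bond as well, and C9-C4 rises to a double bond that keeps the chlorine. The reacting atoms form a ring of six atoms at the saddle point, and the approach studied is exo with the aldehyde s-cis.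

From the structures alone, the forecaster reasoned that the aldehyde would make the alkene a good acceptor. It reasoned that the cyclic diene should need no rotation to reach its reactive shape. The chlorine was expected to make the diene slightly poorer as a donor, and the forecaster thought this would add a little to the climb. For the reaction energy, the forecaster argued that trading two pi bonds for two sigma bonds should release much energy, and it thought that lost conjugation in the aldehyde partner would take some of that back.

Before any energy, the convention: the level is ωB97M-V/def2-TZVP//B3LYP-D3(BJ)/def2-SVP in the gas phase and the energies are given in electronic energy, unless something else is named; a barrier is counted from the separated molecules. For this saddle point the calculation gives a barrier of 12.0 kcal/mol in electronic energy above the separated molecules at ωB97M-V/def2-TZVP//B3LYP-D3(BJ)/def2-SVP in the gas phase. On the height of the climb, the blind forecast of 14.5 kcal/mol for the barrier in electronic energy above the separated molecules at ωB97M-V/def2-TZVP//B3LYP-D3(BJ)/def2-SVP in the gas phase lies 2.5 kcal/mol over the calculated value. The product side comes with a reaction energy in electronic energy between the separate, relaxed molecules of the two sides at ωB97M-V/def2-TZVP//B3LYP-D3(BJ)/def2-SVP in the gas phase that comes to -30.0 kcal/mol. The blind forecast of -38.0 kcal/mol for the reaction energy in electronic energy between the separate, relaxed molecules of the two sides at ωB97M-V/def2-TZVP//B3LYP-D3(BJ)/def2-SVP in the gas phase lies 8.0 kcal/mol under the calculated value.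

From where else can the climb be counted? With the other starting point the same saddle point has a barrier of 15.1 kcal/mol in electronic energy above the complex of the two partners at ωB97M-V/def2-TZVP//B3LYP-D3(BJ)/def2-SVP in the gas phase.

Next comes the method, with the geometries left untouched: keeping the structures of the saddle point and of the minima on both sides as B3LYP-D3(BJ)/def2-SVP gave them, the barrier in electronic energy above the separated molecules in the gas phase is 4.9 kcal/mol at B3LYP-D3(BJ)/def2-SVP, 13.8 kcal/mol at B3LYP/6-31G(d), 9.3 kcal/mol at B3LYP-D3(BJ)/def2-TZVP, 9.2 kcal/mol at ωB97X-D/def2-SVP and 12.0 kcal/mol at ωB97M-V/def2-TZVP. Against the level that supplied the geometries, set against B3LYP-D3(BJ)/def2-SVP, B3LYP/6-31G(d)//B3LYP-D3(BJ)/def2-SVP raises the barrier, counted from the separated molecules, by 8.9 kcal/mol, both in electronic energy in the gas phase. With the triple-zeta basis, set against B3LYP-D3(BJ)/def2-SVP, B3LYP-D3(BJ)/def2-TZVP//B3LYP-D3(BJ)/def2-SVP raises the barrier, counted from the separated molecules, by 4.4 kcal/mol, both in electronic energy in the gas phase. For the remaining functional, set against B3LYP-D3(BJ)/def2-SVP, ωB97X-D/def2-SVP//B3LYP-D3(BJ)/def2-SVP raises the barrier, counted from the separated molecules, by 4.3 kcal/mol, both in electronic energy in the gas phase.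

Finally the surroundings. In the nonpolar case, going from the gas phase to the SMD (solvation model based on density) continuum model of toluene at B3LYP-D3(BJ)/def2-SVP, in electronic energy, raises the barrier, counted from the separated molecules, by 1.2 kcal/mol. In the polar case, going from the gas phase to the SMD (solvation model based on density) continuum model of acetonitrile at B3LYP-D3(BJ)/def2-SVP, in electronic energy, raises the barrier, counted from the separated molecules, by 1.4 kcal/mol.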